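A: Start with the groups next to the metal, here in the whole step. `[Rh+2:5]<-1<-2<-3<-4([O:3]C(=[O:1])C(C)(C)C)(<-[cH-]5[cH]1[cH]2[cH]4[cH]35)<-[n:4]1c(-c2occ[cH:6]2)cnc2[nH]c(=O)n(Cc3ccccc3)c21>>[Rh+2:5]<-1<-2<-3<-4<-5(<-[O:3]=C([OH:1])C(C)(C)C)([c:6]6ccoc6-c6[n:4]1c1c([nH]c(n1Cc1ccccc1)=O)nc6)<-[cH]1[cH]2[cH]5[cH-]3[cH]41`

B: At the start Rh5 holds cyclopentadienyl and pivalate. The pyrazine nitrogen N4 sits on Rh5 as well, the furan hangs from the carbon beside N4, and a benzyl group rides on a nitrogen of the fused five-membered ring. An arrow marks a ligand atom that lends electrons to the metal, and arrows from neighbouring carbons stand for one side-on hold.

A: And the furan carbon C6?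

B: At the start C6 is within reach of Rh5, a contact that is not drawn.

A: Which bonds change?

B: As drawn, Rh5-C6 and H6-O1 form, and C6-H6 breaks. What happens here is a carbon-hydrogen cleavage at rhodium in which a bound carboxylate takes the hydrogen. In the end form Rh5, N4, two carbons and C6 make a five-membered ring, and the acid stays on Rh5 through O3.

A: What is the reference form?

B: The start is the form with one carboxylate arm free, and the cost of reaching it from the chelate is not counted.

A: And what supplied the numbers?

B: A neural network potential named OrbMol v2 provided both geometries and energies. Before those numbers comes the blind forecast. The forecaster had the kind of step, the drawing and a short note on the start, and no number. Its reasoning went like this.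

The forecaster read the cyclopentadienyl ring, without the methyl groups of its richer relatives, as leaving a fairly electrophilic cationic centre ready to attack C6, with N4 steering the metal toward a five-membered ring that it thought little strained. It reasoned that the contact between C6 and Rh5 had already paid much of the cost of positioning, and it looked for a modest barrier. It took the free O1 of the pivalate as a good internal base, helped by the electron-releasing alkyl group and a six-membered transfer geometry, yet it charged something for the less acidic furan position and for breaking the side-on contact. For the end form it weighed a strong metal-aryl bond and a chelate against swapping a charged oxygen donor for a neutral acid carbonyl, and it judged that these terms nearly cancelled, leaving the step slightly uphill. At the transition state it pictured the bond from Rh5 to C6 as almost formed and H6 as roughly midway in transfer.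

A: Now the calculation. OrbMol v2 aims to copy ωB97M-V/def2-TZVPD; a small network taught at that level on similar steps corrected the electronic energies.

B: The whole bears a single positive charge in all, with no counterion.

A: Gas-phase electronic energy is meant, measured from the starting form.

B: The calculation finds a barrier that comes to 7.2 kcal/mol. A single initial conformer lies behind the barrier.

A: For the barrier the forecast was 11.0 kcal/mol, 3.8 kcal/mol too high.

B: The step ends 10.9 kcal/mol below its start. The profile also holds an activation barrier of 18.1 kcal/mol for the way back.

A: The guess for the end minus the start, 1.0 kcal/mol, proved 11.9 kcal/mol too high. Zero-point energy is missing from the electronic energies, while a hydrogen moves in this step.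

B: Now the metal and its new carbon. Rh5-C6 moves from 2.47 Å through 2.17 Å at the saddle to 2.02 Å. On Rh5-C6 at the saddle the forecaster said 2.20 Å, which is 0.03 Å too long.

A: And the oxygen on the metal?

B: Rh5-O3 goes from 2.02 Å in the first minimum to 2.07 Å at the saddle and to 2.13 Å in the second minimum. At the saddle point the angle O3-Rh5-C6 comes to 96°. The angle N4-Rh5-C6 runs from 78° at the saddle point to 79° in the second minimum.

A: What does the travelling hydrogen do?

B: C6-H6 is 1.08 Å in the first minimum and 1.28 Å at the saddle point. H6-O1 passes from 1.34 Å at the saddle to 0.98 Å in the second minimum. The angle C6-H6-O1 is 176° at the saddle.

A: The guess for C6-H6 at the transition state, 1.34 Å, proved 0.06 Å too long.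

B: One limit remains for this account. Just this one step of the cycle was computed.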